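`[cH:10]1c(c([n:7](-[c:2]2[cH:3]cc(F)cc2)[c:6]1-[c:4]1[cH:1]ccc[c:9]1[CH3:5])C)CN1CCN(C)CC1`

The part that moves is the tolyl ring, held to a pyrrole carbon by the bond C4-C6: `[cH:10]1c(c([n:7](-[c:2]2[cH:3]cc(F)cc2)[c:6]1-[c:4]1[cH:1]ccc[c:9]1[CH3:5])C)CN1CCN(C)CC1`. The motion is a biaryl-type turn through the plane. The pyrrole also carries a methyl group and a methylpiperazine arm on its far side. Around C4-C6, C9 bears a methyl group, C1 bears a hydrogen, N7 bears an aryl ring and C10 bears a hydrogen. The neural network potential OrbMol v2 provided energies and coordinates.

The forecaster, given only the drawing, began with the starting form: the methyl on C9 and the neighbouring fluorophenyl ring ought to hold the moving ring well out of the pyrrole plane, with the adjacent aryl rings in a loose, offset edge-to-face arrangement. For the passage, the forecaster chose the milder pairing, in which the methyl on C9 met only the hydrogen on C10 while the hydrogen on C1 met the ipso carbon C2. The five-membered ring splayed its exocyclic bonds outward, and this was taken to relieve both contacts compared with a six-membered partner. The fluorophenyl ring was expected to stay almost perpendicular to the pyrrole, presenting its face and ipso carbon, and to tilt further to give way. The forecaster also allowed C4-C6 to bend in plane and the methyl to rotate to a staggered position, and judged the piperazine arm too remote to matter. Conjugation gained in the flat form was held to offset a little of the strain, but the lost stacking and the remaining hydrogen-to-carbon crowding were thought to outweigh it, leaving a moderate barrier.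

The potential stands in for ωB97M-V in def2-TZVPD. In the form it leaves the twist about C4-C6 is about 55°, at the saddle point 1°, in the form it reaches about 55°. For the twist at the start the forecast stood at 64°, about 9° too wide. At the saddle point C9 faces C10 and C1 faces N7. The torsion C9-C4-C6-N7 measures 179° in the transition state. On the edge where C9 faces C10, the closest contact at the transition state is H5···H10 at 2.02 Å. Where C1 passes N7, H1···C2 closes to 2.19 Å in the transition structure. C4-C6 is 1.48 Å at all three points, and the angle C9-C4-C6 runs from 121° through 122° in the transition state to 121°. A turn about N7-C2 comes with the motion.

Counting starts at the starting form, with gas-phase electronic energy. The turn passes over a saddle point 7.7 kcal/mol above the start. The path was traced from a single initial conformer. The guess for the barrier, 9.0 kcal/mol, came out 1.3 kcal/mol too high. The end lies at 0.1 kcal/mol against the start, which counts as level. Only this passage was computed, not the one that brings C9 past N7.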